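`CC(C)C[SiH2:4][C:2](C)=[O:3]`

The bonds to watch are Si4-O3 and Si4-C2, in `CC(C)C[SiH2:4][C:2](C)=[O:3]>>CC(C)C[SiH2:4][O:3][C:2]C`. Si4-O3 forms. Si4-C2 breaks. C2-O3 drops to a single bond. I read the ends of the step. In `C[C:2](=[O:3])[SiH2:4]CC(C)C`, Si4 sits on C2, the carbonyl carbon. In `C[C:2][O:3][SiH2:4]CC(C)C`, Si4 sits on O3, and C2 has only O3 and its methyl group as neighbours.

As drawn, from left to right, this step is a 1,2-shift of silicon from carbon to oxygen in an acylsilane.

How high is the climb to the saddle point? When I say "the barrier", which number do I mean? What happens to it when I change the kind of energy? And when I change the level of theory?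

I fix the convention now. Unless something else is named, an energy here is an electronic energy at ωB97M-V/def2-TZVP on geometries from B3LYP-D3(BJ)/def2-SVP in the gas phase, and a barrier is counted from the reactant at its lowest located minimum. My starting value is a barrier of 30.3 kcal/mol in electronic energy above the reactant at its lowest located minimum at ωB97M-V/def2-TZVP//B3LYP-D3(BJ)/def2-SVP in the gas phase.

I go through the kinds of energy one at a time. Zero-point energy is the vibrational energy that a molecule holds even in its lowest vibrational state. Adding it brings me to a barrier of 29.6 kcal/mol in electronic energy with zero-point energy above the reactant at its lowest located minimum at ωB97M-V/def2-TZVP//B3LYP-D3(BJ)/def2-SVP in the gas phase. I also note the shift on the geometry's own level: going from electronic energy to electronic energy with zero-point energy at B3LYP-D3(BJ)/def2-SVP in the gas phase moves the barrier, counted from the reactant at its lowest located minimum, by 0.7 kcal/mol, which counts as about the same.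

Enthalpy is my next stop, and there I write down a barrier of 29.2 kcal/mol in enthalpy above the reactant at its lowest located minimum at ωB97M-V/def2-TZVP//B3LYP-D3(BJ)/def2-SVP in the gas phase. Going from electronic energy to enthalpy at B3LYP-D3(BJ)/def2-SVP in the gas phase lowers the barrier, counted from the reactant at its lowest located minimum, by 1.1 kcal/mol.

Now free energy. The harmonic treatment comes with a barrier of 30.4 kcal/mol in free energy (harmonic, 1 atm) above the reactant at its lowest located minimum at ωB97M-V/def2-TZVP//B3LYP-D3(BJ)/def2-SVP in the gas phase. Going from electronic energy to free energy (harmonic, 1 atm) at B3LYP-D3(BJ)/def2-SVP in the gas phase moves the barrier, counted from the reactant at its lowest located minimum, by 0.1 kcal/mol, which counts as about the same.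

I change the treatment of the low modes. That step takes me to a barrier of 30.0 kcal/mol in free energy (low modes after Grimme, 1 atm) above the reactant at its lowest located minimum at ωB97M-V/def2-TZVP//B3LYP-D3(BJ)/def2-SVP in the gas phase. Going from electronic energy to free energy (low modes after Grimme, 1 atm) at B3LYP-D3(BJ)/def2-SVP in the gas phase moves the barrier, counted from the reactant at its lowest located minimum, by 0.3 kcal/mol, which counts as about the same.

The standard state remains. For the harmonic case I record a barrier of 30.4 kcal/mol in free energy (harmonic, 1 M) above the reactant at its lowest located minimum at ωB97M-V/def2-TZVP//B3LYP-D3(BJ)/def2-SVP in the gas phase. Going from electronic energy to free energy (harmonic, 1 M) at B3LYP-D3(BJ)/def2-SVP in the gas phase moves the barrier, counted from the reactant at its lowest located minimum, by 0.1 kcal/mol, which counts as about the same. For the other treatment of the low modes I record a barrier of 30.0 kcal/mol in free energy (low modes after Grimme, 1 M) above the reactant at its lowest located minimum at ωB97M-V/def2-TZVP//B3LYP-D3(BJ)/def2-SVP in the gas phase. Going from electronic energy to free energy (low modes after Grimme, 1 M) at B3LYP-D3(BJ)/def2-SVP in the gas phase moves the barrier, counted from the reactant at its lowest located minimum, by 0.3 kcal/mol, which counts as about the same.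

Now I turn to the level of theory and set the methods side by side. Keeping the structures of the saddle point and of the minima on both sides as B3LYP-D3(BJ)/def2-SVP gave them, the barrier in electronic energy above the reactant at its lowest located minimum in the gas phase is 37.1 kcal/mol at B3LYP-D3(BJ)/def2-SVP, 35.0 kcal/mol at B3LYP/6-31G(d), 33.9 kcal/mol at B3LYP-D3(BJ)/def2-TZVP, 36.8 kcal/mol at PBE0-D3(BJ)/def2-SVP and 30.3 kcal/mol at ωB97M-V/def2-TZVP. I take the shifts one by one. Set against B3LYP-D3(BJ)/def2-SVP, B3LYP/6-31G(d)//B3LYP-D3(BJ)/def2-SVP lowers the barrier, counted from the reactant at its lowest located minimum, by 2.1 kcal/mol, both in electronic energy in the gas phase. Set against B3LYP-D3(BJ)/def2-SVP, B3LYP-D3(BJ)/def2-TZVP//B3LYP-D3(BJ)/def2-SVP lowers the barrier, counted from the reactant at its lowest located minimum, by 3.2 kcal/mol, both in electronic energy in the gas phase. Set against B3LYP-D3(BJ)/def2-SVP, PBE0-D3(BJ)/def2-SVP//B3LYP-D3(BJ)/def2-SVP moves the barrier, counted from the reactant at its lowest located minimum, by 0.3 kcal/mol, which counts as about the same, both in electronic energy in the gas phase.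

Where does the step lead? The step has a reaction energy in electronic energy between the minima at the two ends of the path at B3LYP-D3(BJ)/def2-SVP in the gas phase that comes to 32.9 kcal/mol. The step shows a reaction energy in electronic energy between the minima at the two ends of the path at ωB97M-V/def2-TZVP//B3LYP-D3(BJ)/def2-SVP in the gas phase that comes to 26.8 kcal/mol.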